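The question: in the step `CC(=O)Oc1cccc([C:1]#[N+:8][S-:3])c1.N#C[C:6]#[C:7]C#N>>CC(=O)Oc1cccc(-[c:1]2[n:8][s:3][c:7](C#N)[c:6]2C#N)c1`, what is each molecule, what stands at its reacting atoms, and which bonds are new on the product side?

In `CC(=O)Oc1cccc([C:1]#[N+:8][S-:3])c1`, C1 carries a phenyl ring, and that ring bears an acetate ester group, joined through its oxygen, at the position meta to C1. N8 stands between C1 and S3 and carries the formal positive charge. S3, the end of this chain of three atoms, carries the formal negative charge and has N8 as its one neighbour. In `N#C[C:6]#[C:7]C#N`, C6 and C7 are joined by a triple bond, and each of them carries one cyano group.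

As drawn, from left to right, this step is a 1,3-dipolar cycloaddition of a nitrile sulfide to an alkyne.

The product `CC(=O)Oc1cccc(-[c:1]2[n:8][s:3][c:7](C#N)[c:6]2C#N)c1` is one neutral molecule built on a five-membered ring, an isothiazole. The ring runs C1, N8, S3, C7, C6 and back to C1. Two bonds are new: C1-C6 joins the carbon of the nitrile sulfide to one alkyne carbon, and S3-C7 joins the sulfur to the other alkyne carbon. No bond between two atoms is lost outright, and the product holds every atom of both reactants. C1-N8, a triple bond on the reactant side, is a ring bond on the product side, and C6-C7, also a triple bond in the alkyne, is a ring bond there too. The formal charges on N8 and S3 are gone on the product side. The aryl group on C1 and the cyano group on C6 stand on adjacent ring atoms, and the second cyano group stands on C7, the ring atom bonded to S3.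

One set of geometries, optimised at B3LYP-D3(BJ)/def2-SVP, serves both levels; reaction energies are differences between the separate, relaxed molecules of the two sides; electronic energies in the gas phase are used throughout. At B3LYP-D3(BJ)/def2-SVP this step's reaction energy is -77.0 kcal/mol; at ωB97M-V/def2-TZVP it is -89.6 kcal/mol; the shift is -12.6 kcal/mol. Over 396 counted steps of this class, the shift has a median of -6.5 kcal/mol, eight of ten from -8.3 kcal/mol to -4.7 kcal/mol; this step is among those counted and lies under that span. Given a further step of the class, the class's rule gives its reaction energy at ωB97M-V/def2-TZVP as the one at B3LYP-D3(BJ)/def2-SVP less 6.5 kcal/mol; the margin is 1.8 kcal/mol, as far as that span reaches from the median; the margin is on the shift between the two levels alone, not on how accurate either level is. This step by the rule: -77.0 kcal/mol less 6.5 kcal/mol comes to -83.5 kcal/mol; at ωB97M-V/def2-TZVP the calculation gives -89.6 kcal/mol, a gap of 6.1 kcal/mol, outside the margin.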